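Problem. Carbonic acid `O=C(O)O` and the diimine `[H]/N=C\C=N/[H]` combine to one molecule, `[H]/N=C\OC(O)(O)/C=N\[H]`, in the step `O[C:7](O)=[O:1].[H]/N=[CH:5]\[CH:4]=N/[H]>>[H]/N=[CH:5]\[O:1][C:7](O)(O)/[CH:4]=N\[H]`. How high is the barrier, and where does the transition state stand between the two sides? For the convention of the answer, the level is B3LYP-D3/TZVP in the gas phase and the energies are given in electronic energy, unless something else is named; a barrier is counted from the separate reactants, each as the data set optimised it on its own. The saddle point and the energies, at B3LYP-D3/TZVP, come from the RGD1 data set, which assigned the saddle point to this reaction with a trained classifier and reports no path followed from it at a DFT level; ours, on the data set's geometries, are the bond orders and charges, at B3LYP-D3(BJ)/def2-SVP.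

Solution. Read the drawn structures before anything else. In the reactants C7 is the carbon of carbonic acid, doubly bonded to O1 and carrying two hydroxyl groups. C4 and C5 are the two carbons of the diimine, joined by a single bond, each doubly bonded to its own nitrogen. In the product O1 is bonded to both C5 and C7, and C7 is bonded to C4. So C7-C4 forms, O1-C5 forms, C4-C5 breaks, and C7-O1 drops to a single bond. The carbon-oxygen unit has been inserted between the two imine carbons. No hydrogen changes place, and the hydroxyl groups and the nitrogens keep their bonds. The four reacting atoms C4, C5, O1 and C7 make a ring of four atoms at the saddle point.

How costly should such a step be? The forecaster reasoned that cleaving a carbon-carbon single bond with no leaving group to pay for it would be very expensive. It reasoned that this bond also carries the conjugation between the two imine groups. The forecaster judged the two new bonds to be a poor return, since the oxygen would have to give up its double bond. It thought a four-centre rearrangement of this kind to be electronically disfavoured, and it expected little help from the imine groups or the hydroxyl groups. A very high barrier was therefore expected.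

For this case the calculation gives a 72.4 kcal/mol barrier in electronic energy at B3LYP-D3/TZVP in the gas phase (above the separate reactants, each as the data set optimised it on its own). On the barrier: the blind forecast of 75.0 kcal/mol for the barrier in electronic energy at B3LYP-D3/TZVP in the gas phase (above the separate reactants, each as the data set optimised it on its own) came out 2.6 kcal/mol too high. The two sides of the equation are set against each other by a reaction energy of 0.7 kcal/mol in electronic energy at B3LYP-D3/TZVP in the gas phase (between the molecules of the two sides, each as the data set optimised it on its own). For the way back the calculation gives a reverse barrier in electronic energy at B3LYP-D3/TZVP in the gas phase (above the product as the data set optimised it on its own) that comes to 71.8 kcal/mol.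

What does the four-membered ring look like at the saddle point? The forecaster expected both new bonds to be only partly made there. It expected the carbon-carbon contact to be the longer of the two. The forecaster argued that carbon-oxygen bonds are intrinsically shorter and that the oxygen would close in earlier.

The calculated saddle point has C7-C4 at 2.07 Å and O1-C5 at 1.76 Å and C4-C5 at 1.94 Å at the transition state. On the new carbon-carbon bond: the forecast of 2.08 Å for C7-C4 came out 0.01 Å too long, which counts as a hit. On the new carbon-oxygen bond: the forecast of 1.95 Å for O1-C5 came out 0.19 Å too long.

Distances alone do not say how much bonding is present, and here bond orders help; by bond order is meant the Wiberg bond order in the IAO basis, by charge the IAO charge, at B3LYP-D3(BJ)/def2-SVP on the data set's geometries. The calculation gives a bond order of 0.33 for C7-C4 at the transition state, a bond order of 0.45 for O1-C5 and a bond order of 0.44 for C4-C5. The former double bond shows a bond order of 1.23 for C7-O1. On how much of its change each bond has made: C7-C4 has made 36% of its change in bond order, O1-C5 has made 45% of its change in bond order, and C4-C5 has made 58% of its change in bond order. Over the set, on average the three forming and breaking bonds stand at 46% of their change in bond order, and the calculation gives a synchronicity of 0.87 at the transition state. On the position of the saddle point between the two sides: the transition state is central.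

Answer: a barrier of 72.4 kcal/mol in electronic energy at B3LYP-D3/TZVP in the gas phase (above the separate reactants, each as the data set optimised it on its own); a central transition state. A second calculation, at the more reliable ωB97M-V/def2-TZVP//B3LYP-D3(BJ)/def2-SVP and with each molecule at its lowest located minimum, gives this step a forward barrier of 88.5 kcal/mol.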